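Start with the groups around the reacting atoms; here is the drawing: `c1ccc([C:6]2([N+:3](=[O:9])[O-:8])CCC[CH2:7]2)cc1>>[O:9]=[N:3][OH:8].c1ccc([C:6]2=[CH:7]CCC2)cc1`. The reactant is built on a five-membered carbon ring. Now look at C6, one carbon of that ring: what sits on it? A phenyl group and a nitro group, joined through N3. In that nitro group, O8 carries the formal negative charge, and O9 is double-bonded to the positively charged N3. And next door? That is C7, a ring carbon that carries H7. Which bonds have to change? H7-O8 forms, H7-C7 breaks, C6-N3 breaks, and C7-C6 rises to a double bond. You are left with a ring alkene that keeps its phenyl group on C6, plus a small molecule built from N3, O8, O9 and H7.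

As drawn, from left to right, this step is a five-centre loss of nitrous acid from a nitroalkane.

How high is the saddle point of this step? And when you hear "the barrier", which number is meant: which kind of energy, which method, which medium? You need a convention before any number. For today, unless the sentence names something else, read every energy as electronic energy at ωB97M-V/def2-TZVP on geometries from B3LYP-D3(BJ)/def2-SVP in the gas phase and every barrier as measured from the reactant at its lowest located minimum. The step then has a barrier of 40.7 kcal/mol at ωB97M-V/def2-TZVP//B3LYP-D3(BJ)/def2-SVP in the gas phase, in electronic energy, above the reactant at its lowest located minimum.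

Let us walk from one kind of energy to the next, with the saddle point held where it is. Bring in zero-point energy and you reach a barrier of 35.7 kcal/mol at ωB97M-V/def2-TZVP//B3LYP-D3(BJ)/def2-SVP in the gas phase, in electronic energy with zero-point energy, above the reactant at its lowest located minimum. Enthalpy comes next, with a barrier of 35.8 kcal/mol at ωB97M-V/def2-TZVP//B3LYP-D3(BJ)/def2-SVP in the gas phase, in enthalpy, above the reactant at its lowest located minimum. What does free energy say? The harmonic treatment gives a barrier of 36.1 kcal/mol at ωB97M-V/def2-TZVP//B3LYP-D3(BJ)/def2-SVP in the gas phase, in free energy (harmonic, 1 atm), above the reactant at its lowest located minimum. And with the low modes treated after Grimme? You get a barrier of 35.6 kcal/mol at ωB97M-V/def2-TZVP//B3LYP-D3(BJ)/def2-SVP in the gas phase, in free energy (low modes after Grimme, 1 atm), above the reactant at its lowest located minimum.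

One further choice remains, the standard state. For a dissolved species, the standard state of a free energy is the fixed reference concentration at which that species is taken to stand. What happens on that footing? The harmonic treatment shows a barrier of 36.1 kcal/mol at ωB97M-V/def2-TZVP//B3LYP-D3(BJ)/def2-SVP in the gas phase, in free energy (harmonic, 1 M), above the reactant at its lowest located minimum. The low-mode treatment shows a barrier of 35.6 kcal/mol at ωB97M-V/def2-TZVP//B3LYP-D3(BJ)/def2-SVP in the gas phase, in free energy (low modes after Grimme, 1 M), above the reactant at its lowest located minimum.

Now keep the geometries and change the method. What do the levels say side by side? The barrier in electronic energy above the reactant at its lowest located minimum in the gas phase, always with the saddle point and the minima on both sides as optimised at B3LYP-D3(BJ)/def2-SVP, comes to 36.4 kcal/mol at B3LYP-D3(BJ)/def2-SVP, 33.7 kcal/mol at B3LYP-D3(BJ)/def2-TZVP, 41.9 kcal/mol at M06-2X/6-311+G(d,p), 40.1 kcal/mol at PBE0-D3(BJ)/def2-SVP and 40.7 kcal/mol at ωB97M-V/def2-TZVP. Next, set each against the level that produced the geometries. Within one functional, in electronic energy in the gas phase, the change from B3LYP-D3(BJ)/def2-SVP to B3LYP-D3(BJ)/def2-TZVP//B3LYP-D3(BJ)/def2-SVP lowers the barrier, counted from the reactant at its lowest located minimum, by 2.7 kcal/mol. Turning to another functional, in electronic energy in the gas phase, the change from B3LYP-D3(BJ)/def2-SVP to M06-2X/6-311+G(d,p)//B3LYP-D3(BJ)/def2-SVP raises the barrier, counted from the reactant at its lowest located minimum, by 5.5 kcal/mol. Then there is a third: in electronic energy in the gas phase, the change from B3LYP-D3(BJ)/def2-SVP to PBE0-D3(BJ)/def2-SVP//B3LYP-D3(BJ)/def2-SVP raises the barrier, counted from the reactant at its lowest located minimum, by 3.7 kcal/mol.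

What about a continuum around the molecule? Going from the gas phase to a conductor-like polarizable continuum model of acetonitrile at B3LYP-D3(BJ)/def2-SVP, in electronic energy, lowers the barrier, counted from the reactant at its lowest located minimum, by 1.7 kcal/mol. With the second model of that solvent, going from the gas phase to the SMD (solvation model based on density) continuum model of acetonitrile at B3LYP-D3(BJ)/def2-SVP, in electronic energy, lowers the barrier, counted from the reactant at its lowest located minimum, by 1.6 kcal/mol. Now a different solvent: going from the gas phase to a conductor-like polarizable continuum model of toluene at B3LYP-D3(BJ)/def2-SVP, in electronic energy, moves the barrier, counted from the reactant at its lowest located minimum, by 0.9 kcal/mol: the two values count as about the same. And with its second model, going from the gas phase to the SMD (solvation model based on density) continuum model of toluene at B3LYP-D3(BJ)/def2-SVP, in electronic energy, moves the barrier, counted from the reactant at its lowest located minimum, by 0.9 kcal/mol: the two values count as about the same.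

Where does the step lead? The step has a 12.7 kcal/mol reaction energy at B3LYP-D3(BJ)/def2-SVP in the gas phase, in electronic energy, between the minima at the two ends of the path. It shows a 10.4 kcal/mol reaction energy at ωB97M-V/def2-TZVP//B3LYP-D3(BJ)/def2-SVP in the gas phase, in electronic energy, between the minima at the two ends of the path.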